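Two bonds have to form in `C/[CH:2]=[CH:3]/[CH:1]=[CH2:8].CC1(C)CC(C)(C)[C:6]1=[S:7]>>CC1(C)CC(C)(C)[C:6]12[C@H:2](C)[CH:3]=[CH:1][CH2:8][S:7]2`: C2-C6 and C8-S7. C6-S7, C2-C3 and C1-C8 each drop to a single bond, and C3-C1 rises to a double bond.

What is changed between the two members? The reaction as drawn is the methyl member, with `[CH2:8]=[CH:1]/[CH:3]=[CH:2]/C` as the diene. The cyano member has `[CH2:8]=[CH:1]/[CH:3]=[CH:2]/C#N` in its place, and `CC1(C)CC(C)(C)[C:6]1=[S:7]` is the other reactant in both. The group that varies stands on C2, an atom that takes on a new bond, C2-C6. C8, at the other end of the diene, bears no group.

Several questions stand open. What does this one change do to the barrier? What happens to C2-C6, on the very atom that bears the group? And what happens to C8-S7, at the other end?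

The barrier comes first, and with it the terms for every energy: here the level is ωB97M-V/def2-TZVP//B3LYP-D3(BJ)/def2-SVP in the gas phase, energies are told in electronic energy and a barrier is measured from the separated molecules, save where something else is named. Passing between the two groups on C2, from the cyano member to the methyl member the barrier in electronic energy above the separated molecules at ωB97M-V/def2-TZVP//B3LYP-D3(BJ)/def2-SVP in the gas phase goes up by 3.6 kcal/mol, from 19.8 kcal/mol to 23.4 kcal/mol.

Now the transition state of each member. The group stands on C2. The bond to look at next is C2-C6. C2-C6 at the transition state of the methyl member, 2.57 Å, is shorter than that bond at the transition state of the cyano member, 2.73 Å. At the other forming bond, C8-S7 at the transition state of the methyl member, 2.19 Å, is longer than that bond at the transition state of the cyano member, 2.13 Å.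

For what comes now, bond orders are Wiberg bond orders in the IAO basis, at B3LYP-D3(BJ)/def2-SVP. Which new bond has come further in each member? C8-S7 is further along than C2-C6 at the transition state of the methyl member, and C8-S7 is further along than C2-C6 at the transition state of the cyano member.

How far have the two new bonds come on average? The mean share of their change in bond order that the two forming bonds have made at the transition state of the cyano member, 42%, and that at the transition state of the methyl member, 43%, are about the same.

How evenly do they change? The synchronicity at the transition state of the methyl member, 0.72, is larger than that at the transition state of the cyano member, 0.56.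

Where does each saddle point stand on the path? The transition state is central in both members.

Where does the step end? The reaction energy in electronic energy between the separate, relaxed molecules of the two sides at ωB97M-V/def2-TZVP//B3LYP-D3(BJ)/def2-SVP in the gas phase for the methyl member, -24.0 kcal/mol, is higher than that for the cyano member, -32.0 kcal/mol.

Does the C2-C6 distance at the transition state go along with the barrier here?

In this pair the lower barrier in electronic energy above the separated molecules at ωB97M-V/def2-TZVP//B3LYP-D3(BJ)/def2-SVP in the gas phase goes with the longer C2-C6 distance at the transition state.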